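`CO[C:1]([O:4][CH2:3][C:9](c1ccccc1)=[CH2:7])=[S:8]>>CO[C:1](=[O:4])[S:8][CH2:7][C:9](c1ccccc1)=[CH2:3]`

`CC[C:9](=[CH2:7])[CH2:3][O:4][C:1](OC)=[S:8]>>CC[C:9]([CH2:7][S:8][C:1](OC)=[O:4])=[CH2:3]`

Taken from left to right as drawn, each of the two reactions is a [3,3] rearrangement of an O-allylic thiono compound to the S-allylic thiolo compound, drawn as one step.

The same labelled atoms carry the change in the phenyl member and in the ethyl member: C1, O4, C3, C9, C7 and S8. On the left-hand side of each reaction, C1 has a double bond to S8 and a single bond to O4. O4 is joined to the methylene carbon C3, C3 is joined to C9, and C9 has a double bond to the terminal methylene carbon C7. On the right-hand side, C1 has a double bond to O4 and a single bond to S8. S8 is joined to the methylene carbon C7, C7 is joined to C9, and C9 has a double bond to the terminal methylene carbon C3. The S8-C7 bond is new on the right-hand side, and the O4-C3 bond is gone. C1-O4 rises to a double bond and S8-C1 drops to a single bond. C3-C9 rises to a double bond and C9-C7 drops to a single bond. The one group that is changed is the substituent on C9: a phenyl group in the phenyl member, an ethyl group in the ethyl member. On both sides of each reaction, this group sits directly on C9, an atom whose bonds change, and C9 is next to C3 and C7.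

Both reaction energies are defined alike: the difference between the reactant and the product, each at its lowest located minimum, with the left-hand side subtracted; gas phase and electronic energy are common to the four reaction energies; structures are not part of the comparison: reactants and products are those optimised at B3LYP-D3(BJ)/def2-SVP for both levels; lower means more negative or less positive, and a lower member is named only where the two differ by more than 1.0 kcal/mol. At B3LYP/def2-SVP the reaction energy of the phenyl member is -14.5 kcal/mol and that of the ethyl member -13.2 kcal/mol; the difference comes to 1.3 kcal/mol, and the lower value belongs to the phenyl member. At B3LYP-D3(BJ)/def2-SVP the phenyl member shows a reaction energy of -15.0 kcal/mol, the ethyl member one of -14.8 kcal/mol; with a difference of 0.2 kcal/mol no lower member is named. Subtracting the phenyl member's reaction energy from the ethyl member's gives the energy of a formal exchange: the ethyl member's reaction forwards, the phenyl member's backwards. On going from B3LYP/def2-SVP to B3LYP-D3(BJ)/def2-SVP the reaction energy of the phenyl member shifts by -0.5 kcal/mol, the one of the ethyl member by -1.6 kcal/mol; with its sign, the difference is +1.3 kcal/mol before and +0.2 kcal/mol after the change, 1.1 kcal/mol apart. Within the class (155 counted pairs from 135 reactions), signs aside, the median is 1.0 kcal/mol for a reaction energy's shift and 1.2 kcal/mol for a difference's change, and 1.9 kcal/mol bounds the change in eight pairs out of ten; a lower member can be named at B3LYP/def2-SVP in 84 pairs: at B3LYP-D3(BJ)/def2-SVP the same member is lower in 48, the other in 3, and the call is too close in 33; this pair was itself counted for the class. In the case of one more pair from this class, estimate the difference at B3LYP-D3(BJ)/def2-SVP by the one at B3LYP/def2-SVP; eight times out of ten the two lie within 1.9 kcal/mol; in 48 of the 84 ranked pairs the lower member stays the same; single reaction energies are shifted no more than differences in this class: 1.0 kcal/mol against 1.2 kcal/mol in the median; the 1.9 kcal/mol reflects how the differences scatter, not how accurate either level is. For this pair the rule is off by 1.1 kcal/mol, a miss within the 1.9 kcal/mol that covers eight pairs in ten; the ranking that can be given at B3LYP/def2-SVP, with the phenyl member lower, is too close to call at B3LYP-D3(BJ)/def2-SVP.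

How often such an estimate holds was counted on some computed cases of the class; for further cases it may hold less often.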